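What could a forecaster see before any calculation, and what could it not? It could see the structures and was told which bonds change; it could see no computed energy and no computed length. The drawn reaction is `c1(N)c2nc(n(c2[n:6]cn1)[C@@H]([C@H](C)O)CCCCCC)O.Fc1ccc([CH2:4][Br:8])cc1>>n1c2c(N)nc[n+:6]([CH2:4]c3ccc(F)cc3)c2n([C@@H]([C@@H](O)C)CCCCCC)c1O.[Br-:8]`. On the left stand two neutral molecules, with N6 a ring nitrogen of the purine and C4 the benzylic carbon that carries Br8. On the right N6 bears a formal positive charge and Br8 is a bromide anion. N6-C4 forms and C4-Br8 breaks.

As drawn, the step is an SN2 attack on an alkyl halide by the ring nitrogen of a pyridine-type heteroarene.

What has to be estimated from that drawing alone? How high should the barrier be, and how long should the two changing bonds be at the transition state? The forecaster reasoned that N6 would use its in-plane lone pair to attack C4 from the rear. It expected the branched side chain to cost a little. The aromatic ring at C4 should help by spreading charge, and the para fluorine should matter only slightly. The forecaster concluded that a benzylic bromide with a polarisable heteroaromatic nucleophile should lie well below simple methyl halides in barrier. It reasoned that two neutral molecules becoming a cation and an anion should call for a late, highly polar transition state. C4-Br8 would then be stretched strongly, with much negative charge on Br8. The forecaster expected N6-C4 to be fairly short at that point; it reasoned that the benzylic centre would tolerate a looser arrangement than methyl cases.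

What must be known to test any of this? The height comes first.

A neural network potential named OrbMol v2 yielded both energies and geometries. Barriers count from the separated molecules, in gas-phase electronic energy, if nothing else is said. The calculation arrives at a barrier of 19.3 kcal/mol. The blind guess of 18.0 kcal/mol for the barrier proved 1.3 kcal/mol too low. The path began from one initial conformer.

A single energy leaves the structure open, so the two bonds need their own questions. The charges and the Wiberg bond orders are from GFN2-xTB. What does the new bond look like at the transition state? The optimised structure has N6-C4 at 2.01 Å at the saddle. The forecast of 2.02 Å for N6-C4 proved 0.01 Å too long. How much of a bond is that? The answer is an N6-C4 bond order of 0.33. Set beside these stands an N6-C4 distance of 1.50 Å at the end of the path.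

And the bond that breaks? Its reference is a C4-Br8 distance of 1.97 Å in the path's first minimum. The saddle point then shows a C4-Br8 bond order of 0.43 at the saddle, with C4-Br8 at 2.62 Å at the saddle. The forecast of 2.55 Å for C4-Br8 lay 0.07 Å too short. The potential was fitted to ωB97M-V with def2-TZVPD.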